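A: On seeing `[CH3:5][N+:8]([O-:3])=C(N)N` beside `[CH3:5][O:3][N:8]=C(N)N`, the forecaster thought of a methyl group sliding from nitrogen to the neighbouring oxygen. The nitrogen-oxygen link is drawn on both sides of the arrow. C5-N8 breaks and C5-O3 forms, all within one molecule.

B: And what did it make of the saddle point?

A: The forecaster pictured C5 bound in part to both heteroatoms. It reasoned that the migrating carbon could not overlap well with both ends, and that the bond to be given up should be a strong one. The forecaster therefore expected a costly shift.

B: There are two amino groups on the central carbon. Did it count on them?

A: The forecaster thought that they would help, by making N8 less eager to keep its methyl group. It expected the three-centre arrangement to outweigh that help, so the barrier should stay above those of ordinary polar rearrangements.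

B: What about the distances?

A: The forecaster expected C5 to sit almost evenly over the two heteroatoms, with both partial bonds stretched. It guessed that C5-N8 would be the longer of the two. With the two bonds about equally extended, the forecaster judged that the transition state would be central.

B: Then let us go through the calculation, geometry to begin with. Where does the methyl carbon start and where does it end?

A: The optimised minima have C5-N8 measuring 1.46 Å at the reactant end of the path and C5-O3 measuring 1.40 Å at the product end of the path.

B: And the new contact at the saddle point?

A: There the structure has C5-O3 measuring 1.84 Å at the transition state. On this distance, the forecast of 1.92 Å for C5-O3 is 0.08 Å longer than the calculated value and counts as a hit.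

B: Now the bond that is given up.

A: The same structure shows C5-N8 measuring 1.79 Å. The forecast of 1.96 Å for C5-N8 is 0.17 Å longer than the calculated value.

B: Lengths are one way of looking at it. How far have the bonds changed in bond order?

A: A word on definitions: bond orders are Wiberg bond orders in the IAO basis and charges are IAO charges, at B3LYP-D3(BJ)/def2-SVP. The analysis yields a bond order of 0.43 for C5-O3 at the transition state and a bond order of 0.50 for C5-N8.

B: Expressed as progress?

A: C5-O3 stands at 41% of its change in bond order, and C5-N8 stands at 49% of its change in bond order. Across both, the two forming and breaking bonds have made 45% of their change in bond order on average.

B: Which brings us to the place of the saddle point on the path.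

A: As to that place, the blind forecast that the transition state would be central holds: the transition state is central. Also, along the path the bonds change in one stage, with a synchronicity of 0.91 at the transition state.

B: Do the charges on the three atoms move?

A: N8 carries a charge of 0.18 e on N8 at the reactant end of the path and a charge of -0.17 e on N8 at the transition state. For the methyl carbon the analysis has a charge of -0.30 e on C5 at the reactant end of the path and a charge of -0.15 e on C5 at the transition state. The oxygen bears a charge of -0.60 e on O3 at the reactant end of the path and a charge of -0.51 e on O3 at the transition state.

B: That leaves the energies. How are they counted?

A: The convention is this: barriers are counted from the minimum at the reactant end of the path; unless something else is named they are given in electronic energy, in the gas phase, at M06-2X/def2-TZVP//B3LYP-D3(BJ)/def2-SVP. From end to end the calculation finds a reaction energy of -10.8 kcal/mol in electronic energy between the minima at the two ends of the path at M06-2X/def2-TZVP//B3LYP-D3(BJ)/def2-SVP in the gas phase.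

B: And how high is the climb?

A: The methyl shift has a barrier of 68.5 kcal/mol in electronic energy above the minimum at the reactant end of the path at M06-2X/def2-TZVP//B3LYP-D3(BJ)/def2-SVP in the gas phase. For the height, the blind forecast of 56.0 kcal/mol for the barrier in electronic energy above the minimum at the reactant end of the path at M06-2X/def2-TZVP//B3LYP-D3(BJ)/def2-SVP in the gas phase lies 12.5 kcal/mol under the calculated value.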